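Notes to self on the loss of carbon monoxide from the bromo ketone `O=C1[C@H]2CC[C@@H]1C=C2Br`. What the forecaster could see: the two drawn ends of the step, `Br[C:7]1=[CH:9][C@H:6]2CC[C@@H:8]1[C:2]2=[O:4]>>[O+:4]#[C-:2].Br[C:7]1=[CH:8]CC[CH:6]=[CH:9]1`, the bonds that change, and which method and medium the answer would refer to. What it could not see: any energy, any length, any bond order from the calculation.

Reading the drawing first. C2 is the carbonyl carbon and forms a one-carbon bridge between C6 and C8. C6-C2 breaks and C8-C2 breaks, and C2 leaves with O4 as `[C-]#[O+]`. The six carbons that stay behind become the diene `Br[C:7]1=[CH:8]CC[CH:6]=[CH:9]1`. C6-C9 rises to a double bond, C7-C8 rises to a double bond, C2-O4 rises to a triple bond, and C9-C7 drops to a single bond. The bromine sits on C7, the neighbour of C8. No new bond is made anywhere.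

Now the forecast. The forecaster pictured both bridge bonds stretching in a single event and to roughly the same extent. It reasoned that the bromine on C7 would perturb its neighbour, so that C8-C2 should be the somewhat longer of the two at the saddle point. The forecaster thought the saddle point would be central, since the diene should not yet be complete while C2 should still interact with both bridgeheads. For the barrier the forecaster argued that this ketone lacks the extra drive of a second alkene bridge, so that the extrusion should be demanding yet still reachable by heating.

On to the computed geometry, starting from the bridge as it stands in the ketone. The optimised minimum has C6-C2 measuring 1.55 Å at the reactant end of the path and C8-C2 measuring 1.55 Å. At the saddle point I find C6-C2 measuring 2.12 Å at the transition state. The forecast of 2.15 Å for C6-C2 was 0.03 Å too long, which counts as a hit. The other bridge bond comes out as C8-C2 measuring 2.08 Å. For that bond, the forecast of 2.25 Å for C8-C2 was 0.17 Å too long.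

How far along is the bond breaking? One convention to note down: charges are IAO charges and bond orders are Wiberg bond orders in the IAO basis, at B3LYP-D3(BJ)/def2-SVP. In those terms C6-C2 has made 58% of its change in bond order at the transition state, and C8-C2 has made 55% of its change in bond order. The ring carbons show a bond order of 1.39 for C6-C9, a bond order of 1.36 for C7-C8 and a bond order of 1.40 for C9-C7. As for the course of events, along the path the bonds change in one stage. On the position of the saddle point, the blind forecast that the transition state would be central holds: the saddle point is central.

Last, the energy. The convention for my own later reading: unless something else is named, an energy here is an electronic energy at ωB97M-V/def2-TZVP on geometries from B3LYP-D3(BJ)/def2-SVP in the gas phase, and a barrier is counted from the minimum at the reactant end of the path. The end-to-end balance is a reaction energy in electronic energy between the minima at the two ends of the path at ωB97M-V/def2-TZVP//B3LYP-D3(BJ)/def2-SVP in the gas phase that comes to 4.5 kcal/mol. The climb comes out as a 36.7 kcal/mol barrier in electronic energy above the minimum at the reactant end of the path at ωB97M-V/def2-TZVP//B3LYP-D3(BJ)/def2-SVP in the gas phase. The blind forecast of 32.0 kcal/mol for the barrier in electronic energy above the minimum at the reactant end of the path at ωB97M-V/def2-TZVP//B3LYP-D3(BJ)/def2-SVP in the gas phase was 4.7 kcal/mol too low.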